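How does the barrier of this step differ from level to level of theory when the structures stay those of one optimisation?

The ring of atoms in which the bonds change belongs to the saddle point of the step `C[C:3]([O:2][C@H:7](c1ccc(Br)cc1)[CH:1]=[CH2:6])=[CH2:9]>>C[C:3](=[O:2])[CH2:9][CH2:6]/[CH:1]=[CH:7]\c1ccc(Br)cc1`. There, the reacting atoms C9, C3, O2, C7, C1 and C6 form a ring of six atoms, in the boat shape. In the reactant, O2 links C3 to C7. C3 carries a methyl group and is double-bonded to the methylene end C9, while C7 carries the bromophenyl group and C1, and C1 is double-bonded to the methylene end C6. Reading across to the product, C9-C6 forms and O2-C7 breaks. C3-O2 rises to a double bond and C9-C3 drops to a single bond. C7-C1 rises to a double bond and C1-C6 drops to a single bond. As drawn, from left to right, this step is a Claisen-type [3,3]-sigmatropic rearrangement of an allyl vinyl or allyl aryl ether, sulfide or amine.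

The saddle point and the minima on both sides were optimised at B3LYP-D3(BJ)/def2-SVP in gas phase. Every other level here is a single point on those structures. How high is the barrier at each level, what does going to each other level do to it, and what becomes of the reaction energy? For the energies, unless something else is named, an energy here is an electronic energy at B3LYP-D3(BJ)/def2-SVP in the gas phase and a barrier is counted from the reactant at its lowest located minimum.

Take the dispersion term of the geometry's own level to begin with: at B3LYP-D3(BJ)/def2-SVP, in electronic energy, the D3(BJ) dispersion term lowers the barrier, counted from the reactant at its lowest located minimum, by 2.6 kcal/mol. Turning to another functional, with B3LYP-D3(BJ)/def2-SVP as the reference, M06-2X/6-31G(d)//B3LYP-D3(BJ)/def2-SVP gives a barrier, counted from the reactant at its lowest located minimum, that is 7.5 kcal/mol higher, in electronic energy in the gas phase. For that functional in the other basis set, with B3LYP-D3(BJ)/def2-SVP as the reference, M06-2X/def2-TZVP//B3LYP-D3(BJ)/def2-SVP gives a barrier, counted from the reactant at its lowest located minimum, that is 8.0 kcal/mol higher, in electronic energy in the gas phase. Two levels remain, each with a further functional in that same basis set. Of these, with B3LYP-D3(BJ)/def2-SVP as the reference, PBE0-D3(BJ)/def2-TZVP//B3LYP-D3(BJ)/def2-SVP gives a barrier, counted from the reactant at its lowest located minimum, that is 2.3 kcal/mol higher, in electronic energy in the gas phase. For the last of them, with B3LYP-D3(BJ)/def2-SVP as the reference, ωB97M-V/def2-TZVP//B3LYP-D3(BJ)/def2-SVP gives a barrier, counted from the reactant at its lowest located minimum, that is 7.1 kcal/mol higher, in electronic energy in the gas phase.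

What, then, are the barriers themselves? In the calculation, keeping the structures of the saddle point and of the minima on both sides as B3LYP-D3(BJ)/def2-SVP gave them, the barrier in electronic energy above the reactant at its lowest located minimum in the gas phase is 28.0 kcal/mol at B3LYP-D3(BJ)/def2-SVP, 30.6 kcal/mol at B3LYP/def2-SVP, 35.5 kcal/mol at M06-2X/6-31G(d), 36.0 kcal/mol at M06-2X/def2-TZVP, 30.3 kcal/mol at PBE0-D3(BJ)/def2-TZVP and 35.1 kcal/mol at ωB97M-V/def2-TZVP.

Now the reaction energies, in the same order of levels. The geometry's own level gives a reaction energy of -22.3 kcal/mol in electronic energy between the reactant and the product, each at its lowest located minimum at B3LYP-D3(BJ)/def2-SVP in the gas phase. Next stands a reaction energy of -23.2 kcal/mol in electronic energy between the reactant and the product, each at its lowest located minimum at B3LYP/def2-SVP//B3LYP-D3(BJ)/def2-SVP in the gas phase. Then come a reaction energy of -20.7 kcal/mol in electronic energy between the reactant and the product, each at its lowest located minimum at M06-2X/6-31G(d)//B3LYP-D3(BJ)/def2-SVP in the gas phase and a reaction energy of -18.9 kcal/mol in electronic energy between the reactant and the product, each at its lowest located minimum at M06-2X/def2-TZVP//B3LYP-D3(BJ)/def2-SVP in the gas phase. The closing pair is a reaction energy of -22.7 kcal/mol in electronic energy between the reactant and the product, each at its lowest located minimum at PBE0-D3(BJ)/def2-TZVP//B3LYP-D3(BJ)/def2-SVP in the gas phase and a reaction energy of -20.5 kcal/mol in electronic energy between the reactant and the product, each at its lowest located minimum at ωB97M-V/def2-TZVP//B3LYP-D3(BJ)/def2-SVP in the gas phase.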